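`Fc1ccccc1[C:9]#[N+:4][O-:7].COC[C:2]#[CH:3]>>COC[c:2]1[c:9](-c2ccccc2F)[n:4][o:7][cH:3]1`

`C[C:9]#[N+:4][O-:7].COC[C:2]#[CH:3]>>COC[c:2]1[c:9](C)[n:4][o:7][cH:3]1`

As drawn, from left to right, either reaction is a 1,3-dipolar cycloaddition of a nitrile oxide to an alkyne.

One change separates the two drawings: C9 carries a 2-fluorophenyl group in the 2-fluorophenyl member and a methyl group in the methyl member. Everything else is identical. Going through the molecules: the nitrile oxide is a chain of C9, N4 and O7, with C9-N4 drawn as a triple bond, a formal plus charge on N4 and a formal minus charge on O7. The alkyne is the same molecule in both members. It is terminal, with a triple bond C2-C3; C3 carries the terminal hydrogen and C2 carries a methoxymethyl group.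

Two bonds form in each member: C9-C2 and O7-C3. No bond breaks as drawn. C9-N4 and C2-C3, each triple on the reactant side, are ring bonds on the product side.

Now the position of the changed group: it sits directly on C9, an atom of the new bond C9-C2. In the 2-fluorophenyl member, a benzene ring is attached to C9 through one ring carbon, and the fluorine stands on the neighbouring ring carbon. In the methyl member, a single carbon with three hydrogens stands on C9.

Each product is an isoxazole, a five-membered ring running C9, N4, O7, C3, C2 and back to C9. C3 keeps its hydrogen, and C2 keeps the methoxymethyl group.

Every barrier below is computed at B3LYP-D3(BJ)/def2-SVP in the gas phase; no lower barrier is named where the two lie within 1.0 kcal/mol; the two barriers have the same kind of zero: the separated molecules; no structure is optimised anew for the other kind of energy: geometries and harmonic frequencies are those of B3LYP-D3(BJ)/def2-SVP; to get the zero-point-corrected energy, the harmonic vibrations' zero-point energy is added to the electronic energy.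

The 2-fluorophenyl member comes to a barrier of 8.3 kcal/mol in electronic energy, the methyl member to one of 9.0 kcal/mol, a gap of 0.7 kcal/mol: too close to call.

For the 2-fluorophenyl member the barrier in the zero-point-corrected energy is 9.0 kcal/mol, for the methyl member it is 10.1 kcal/mol; the 2-fluorophenyl member's is the lower by 1.1 kcal/mol.

From electronic energy to the zero-point-corrected energy the 2-fluorophenyl member's barrier moves by +0.7 kcal/mol and the methyl member's by +1.1 kcal/mol; the methyl member's barrier less the 2-fluorophenyl member's makes a gap of +0.7 kcal/mol before the change and of +1.1 kcal/mol after, a move of 0.4 kcal/mol.

Over 101 counted pairs, made of 82 reactions of this class, a single barrier moves by a median of 0.6 kcal/mol, the gap of a pair by a median of 0.2 kcal/mol, signs left aside; eight of ten gaps stay within 0.4 kcal/mol; where the gap is called in electronic energy, in 51 pairs, the order holds in the zero-point-corrected energy in 49, turns in none and is too close to call in 2; this pair is one of those counted.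

As for a further pair of this class, what the gap is in electronic energy serves as the estimate in the zero-point-corrected energy, and eight of ten stay within 0.4 kcal/mol of that; the barriers themselves move at least twice as far: 0.6 kcal/mol in the median against 0.2 kcal/mol; these numbers are on the change of the kind of energy alone, not on how true the harmonic treatment is.

Here the gap moves by 0.4 kcal/mol, which is within the allowance of 0.4 kcal/mol; the order of the two is too close to call in electronic energy and called in the zero-point-corrected energy, with the 2-fluorophenyl member the lower.

How often such an estimate holds was counted on some computed cases of the class; for further cases it may hold less often.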